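Start with the bonds to be made and broken, label by label, in this drawing: `CO[C:9]([CH:6]=[CH2:7])=[CH2:4].C[C:3](C)=[S:8]>>CO[C:9]1=[CH:6][CH2:7][S:8][C:3](C)(C)[CH2:4]1`. As drawn, from left to right, this step is a hetero-Diels-Alder reaction of a diene with a thiocarbonyl compound. C4-C3 and C7-S8 are the two new bonds on the product side. On the left, their four atoms sit in two separate molecules. The diene `[CH2:7]=[CH:6][C:9](=[CH2:4])OC` is a chain of four carbons in the order C4, C9, C6, C7, with double bonds at C4-C9 and C6-C7, joined by the single bond C9-C6. A methoxy group sits on C9 and one hydrogen on C6, and the two chain ends, C4 and C7, are methylene carbons. The thiocarbonyl compound `C[C:3](C)=[S:8]` has C3 double-bonded to S8, with two methyl groups on C3 and nothing further on S8. No pair of atoms comes apart in this step. C4-C9 drops to a single bond, C6-C7 drops to a single bond and C3-S8 drops to a single bond, while C9-C6 rises to a double bond. The product `CO[C:9]1=[CH:6][CH2:7][S:8][C:3](C)(C)[CH2:4]1` is one molecule, a six-membered ring of five carbons and one sulfur. Its one double bond is C9-C6, and S8 has C7 and C3 as its neighbours. Each reaction energy is taken between the separate, relaxed molecules of the two sides; the comparison is of electronic energies in the gas phase; one set of geometries, optimised at B3LYP-D3(BJ)/def2-SVP, serves both levels. The reaction energy of this step is -28.9 kcal/mol at B3LYP/def2-SVP, -38.2 kcal/mol at B3LYP-D3(BJ)/def2-SVP, a shift of -9.3 kcal/mol. Within the class, over 160 counted steps, the shift has its median at -11.5 kcal/mol; -14.2 kcal/mol to -7.9 kcal/mol holds eight of ten; this step, one of those counted, lies inside that span. Given a further step of the class, the class's rule gives that step's reaction energy at B3LYP-D3(BJ)/def2-SVP as the one at B3LYP/def2-SVP less 11.5 kcal/mol, usually to within 3.6 kcal/mol, that span's farthest reach from its median; the margin tells how well the one level can stand in for the other in this class, not how accurate either is. Worked on this step, -28.9 kcal/mol less 11.5 kcal/mol makes -40.4 kcal/mol, against -38.2 kcal/mol at B3LYP-D3(BJ)/def2-SVP; the two values lie 2.2 kcal/mol apart, inside the margin; without the median shift the two values lie 9.3 kcal/mol apart.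

How often such an estimate holds was counted on some computed cases of the class; for further cases it may hold less often.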